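Which bonds have to be made and broken in `[N-:3]=[N+:9]=[O:1].C[C:6](C)=[CH:5]Oc1ccccc1>>C[C:6]1(C)[N:3]=[N:9][O:1][C@H:5]1Oc1ccccc1`: is it only O1-C5 and N3-C6?

As drawn, from left to right, this step is a 1,3-dipolar cycloaddition of nitrous oxide to an alkene.

O1-C5 forms and N3-C6 forms, and, as drawn, no pair of atoms comes apart. What changes among the atoms already joined is the bond order: C5-C6 drops to a single bond, and O1-N9 drops to a single bond. On the left stand two molecules. Nitrous oxide is a chain of three atoms: N3 at one end, with the negative formal charge, N9 in the middle, with the positive formal charge, and O1 at the other end. The alkene holds its double bond between C5 and C6. C5 carries one hydrogen and a phenoxy group, and C6 carries two methyl groups. On the right stands one molecule, a ring of five atoms that runs C5, O1, N9, N3, C6 and back to C5. The formal charges of N3 and N9 are absent from it. C5 is drawn as a stereocentre with one definite configuration.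

The two reaction energies told here are taken between the separate, relaxed molecules of the two sides, as the product side's energy less the reactant side's; in this class two molecules become one; geometries, harmonic frequencies and energies are all computed at B3LYP-D3(BJ)/def2-SVP in the gas phase; 298.15 K, every species an ideal gas at 1 atm. A correction of +15.2 kcal/mol leads from this step's reaction energy of -12.1 kcal/mol in electronic energy to 3.1 kcal/mol in free energy. The entropy term alone comes to +13.4 kcal/mol: the product is one molecule where two moved and turned freely, and that motion is now vibration; the rest of the correction, +1.8 kcal/mol, is zero-point energy and thermal enthalpy. Taking every class together, over 22,021 computed steps in which two molecules become one, none larger than 28 non-hydrogen atoms, the median of the corrections is +18.1 kcal/mol and four in five fall between +16.1 kcal/mol and +19.7 kcal/mol; without a class to go by, the estimate is the electronic reaction energy plus 18.1 kcal/mol, give or take 2.0 kcal/mol. That count is mostly of cycloadditions, though, and a whole class of any kind can lie outside its margin, often at about 15 kcal/mol. Among 152 counted steps of this class the median correction is +14.3 kcal/mol; +13.6 kcal/mol to +15.3 kcal/mol holds four in five; this step lies inside that range. For a further step of the class: add 14.3 kcal/mol to its electronic reaction energy to obtain the one in free energy; margin 1.0 kcal/mol, that range's farthest reach from its median; such a margin covers the correction alone and says nothing of how accurate either reaction energy is. Worked on this step, the rule by the count of molecules gives 6.0 kcal/mol; computed: 3.1 kcal/mol; 2.9 kcal/mol apart, outside the count's margin of 2.0 kcal/mol. By the class's rule the estimate is -12.1 kcal/mol plus 14.3 kcal/mol, or 2.2 kcal/mol: a gap of 0.9 kcal/mol to the computed 3.1 kcal/mol, inside that rule's margin of 1.0 kcal/mol; the nearer estimate is the class's. On the same geometries ωB97M-V/def2-TZVP gives this step an electronic reaction energy of -18.0 kcal/mol. In free energy that makes -2.8 kcal/mol, so the sign there depends on the level.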